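What can be read off the drawings before any energy is known? Both reactions use the same partner, `[CH2:8]=[CH:4]OCC`, whose C4 bears the ethoxy group and whose C8 is a bare methylene end. The other molecule is `[CH2:2]=[CH:6][CH:5]=[O:9]` in the formyl member and `[CH2:2]=[CH:6][C:5](=[O:9])C(F)(F)F` in the trifluoroacetyl member. In each, C2 is the methylene end of a double bond to C6, and C6 is joined to the carbonyl carbon C5, which carries O9. The one change sits on C5: a hydrogen in the formyl member, a trifluoromethyl group in the trifluoroacetyl member. C2-C4 and O9-C8 form and close a six-membered ring. C6-C5 rises to a double bond, while C2-C6, C5-O9 and C4-C8 drop to single bonds. C5 forms no new bond of its own, so the change stands on an atom next to O9, which does.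

What should a trifluoromethyl group on C5 do to the barrier? The forecaster reasoned that the shared partner would leave the whole difference to the group on C5. It expected the trifluoromethyl group to pull density out of the carbonyl and the conjugated system and to lower the empty orbital of the heterodiene. The forecaster concluded that the trifluoroacetyl member would have the lower barrier and fixed on a size for the gap.

Energies are given in electronic energy at ωB97M-V/def2-TZVP//B3LYP-D3(BJ)/def2-SVP in the gas phase, unless something else is named, and a barrier is counted from the separated molecules. On the direction of the effect, the blind forecast that the trifluoroacetyl member would have the lower barrier holds: the barrier in electronic energy above the separated molecules at ωB97M-V/def2-TZVP//B3LYP-D3(BJ)/def2-SVP in the gas phase for the formyl member, 33.8 kcal/mol, is higher than that for the trifluoroacetyl member, 28.4 kcal/mol. The blind forecast of 4.0 kcal/mol for the gap by which the trifluoroacetyl member would lie below the other, both barriers taken in electronic energy above the separated molecules at ωB97M-V/def2-TZVP//B3LYP-D3(BJ)/def2-SVP in the gas phase, came out 1.4 kcal/mol too small, which counts as a hit. Set from one member to the other, the barrier in electronic energy above the separated molecules at ωB97M-V/def2-TZVP//B3LYP-D3(BJ)/def2-SVP in the gas phase of the trifluoroacetyl member lies 5.4 kcal/mol below that of the formyl member.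

That leaves the transition states, both exo, with the reacting atoms in a ring of six. What has to be known there is how far C2-C4 and O9-C8 have each come, and that needs a measure: bond orders are Wiberg bond orders in the IAO basis, at B3LYP-D3(BJ)/def2-SVP. Does the group on C5 alter the progress of either new bond? In the calculation, the two members are about the same in the mean share of their change in bond order that the two forming bonds have made, the share of its change in bond order that C2-C4 has made, the share of its change in bond order that O9-C8 has made and the synchronicity, all at the transition state. And where on the path does each saddle point stand? The transition state is central in both members.

Where does the step end? The products are `CCO[C@H]1CC=COC1` and `CCO[C@H]1CC=C(C(F)(F)F)OC1`, and the reaction energy in electronic energy between the separate, relaxed molecules of the two sides at ωB97M-V/def2-TZVP//B3LYP-D3(BJ)/def2-SVP in the gas phase for the formyl member, -26.6 kcal/mol, is higher than that for the trifluoroacetyl member, -30.1 kcal/mol.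

A sceptic still has one question: what do the two barriers come to at the level used for the geometries? The barrier in electronic energy above the separated molecules at B3LYP-D3(BJ)/def2-SVP in the gas phase for the trifluoroacetyl member, 20.4 kcal/mol, is lower than that for the formyl member, 26.3 kcal/mol.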